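How high is the barrier of this step? Before any figure, turn to the drawing, which sets a trifluoromethyl ketone with a long thioether chain beside an iridium hydride complex.

`CC(C)=CCC[C@@H](C)CCSC[C:5](C(F)(F)F)=[O:4].[IrH+:6]<-1<-2<-3<-45(<-[cH]6[cH]4[cH]3[cH-]1[cH]26)<-[NH2:3]CC[N:7]5S(C)(=O)=O>>CC(C)=CCC[C@@H](C)CCSC[C@@H:5](C(F)(F)F)[OH:4].[Ir+:6]<-1<-2<-3<-45([NH:3]CC[N:7]5S(C)(=O)=O)<-[cH]5[cH]1[cH]2[cH]4[cH-]53`

The origin of the geometries and energies is OrbMol v2, which is a neural network potential. Begin with the ketone. Carbon C5 carries oxygen O4, a trifluoromethyl group and a methylene group joined to sulfur. Beyond the sulfur the chain holds one stereocentre and ends in a carbon-carbon double bond bearing methyl groups.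

What sits on the metal? In the starting complex Ir6 bears cyclopentadienyl and a mesylated ethylenediamine. The diamine forms a chelate ring through N3 and N7, and Ir6 also carries the hydrogen H6, while N3 carries H3 and a second hydrogen.

Which atoms move? As the drawing has it, C5-H6 and O4-H3 form, and Ir6-H6 and N3-H3 break. The step is the reduction of a carbonyl group by an iridium hydride and the amine bound beside it. Afterwards C5 is a stereocentre of an alcohol, and N3 keeps its second hydrogen. The whole is neutral, as the charges drawn on the metal and on its ring cancel. The two molecules form a single complex at the start and at the end.

What does the drawing leave open? It gives no distances and no energies: how far has the hydrogen H6 travelled at the transition state, and where is H3 by then?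

Follow H6 first. Ir6-H6 is 1.58 Å before the step and 1.95 Å at the saddle. At the saddle point C5-H6 is 1.20 Å, after the step 1.10 Å. Now follow H3. Before the step N3-H3 is 1.02 Å, at the saddle point 1.15 Å. After the step O4-H3 reads 0.97 Å. No length is given for O4-H3 at the saddle, where the method is less certain. What picture do these lengths give? At the saddle point the hydride lies nearer to carbon than to the metal but still bridges both, and the proton is on the move. At the saddle point the angle Ir6-H6-C5 comes to 146°.

What happens to the carbonyl group? O4-C5 stands at 1.32 Å at the transition state, against 1.20 Å before the step and 1.41 Å after the step. And what of the metal and its nitrogen atoms? Ir6-N3 is 2.14 Å before the step, 2.08 Å in the transition structure and 1.91 Å after the step, and before the step Ir6-N7 is 2.11 Å, at the saddle point 2.05 Å, after the step 2.05 Å.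

Now return to the energies. OrbMol v2 was fitted to ωB97M-V/def2-TZVPD, and a small network taught at that level on similar steps corrected the electronic energies. Zero-point energy is not part of the electronic energies, while a hydrogen moves in this step. The measure is gas-phase electronic energy, from the first minimum. Here is the answer to the opening question: the step asks for a climb of 12.1 kcal/mol to the saddle point. A single arrangement and conformer of the partners was followed, and a lower one may exist. And where does the step end? Counted from the start, the final form is 6.9 kcal/mol lower, and the final form faces a return barrier of 19.0 kcal/mol.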